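Bonds to account for in this step: `C1CN(c2c(OC(C)C)[c:3]c(OC[CH:2]=[CH2:6])cc2)CCN1Cc1cccc(C(=O)N2CCCCC2)c1>>C1CN(Cc2cc(C(=O)N3CCCCC3)ccc2)CCN1c1c(OC(C)C)[c:3]2[C@H:2]([CH2:6])COc2cc1`. C2-C3 forms and C6-C2 becomes single; nothing drawn breaks. The change drawn is an attack of an aryl radical on an allyl group that closes a five-membered ring.

Now the surroundings. C3 is the aromatic carbon drawn with the unpaired electron. One ring neighbour of C3 carries the isopropoxy group and the other carries the allyl ether oxygen. C2 is the inner alkene carbon, tied through a methylene to that oxygen. C6 is the terminal alkene carbon, and in the drawn product the unpaired electron sits on it. C2 also becomes a stereocentre in the product. The piperazine nitrogen sits on the ring carbon beside the isopropoxy-bearing one, and the benzyl amide arm hangs off the far side of that piperazine.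

Open questions for the saddle point: how far apart are C2 and C3, and how much has the alkene bond stretched? The calculation yields C2-C3 at 2.33 Å at the saddle point, beside C6-C2 at 1.34 Å at the saddle point. For comparison, the alkene bond appears as C6-C2 measuring 1.32 Å in the path's first minimum, and the optimised product has C6-C2 measuring 1.48 Å in the path's last minimum. The ring closure itself shows up as C2-C3 measuring 1.52 Å at the end of the path.

Next, how high is the climb, and where does the step finish? For the energies, numbers mean gas-phase electronic energy, counted from the minimum on the reactant side. The source of coordinates and energies is the neural network potential OrbMol v2. This closure comes out with a barrier of 2.4 kcal/mol. On the far side of it stands a -34.6 kcal/mol reaction energy, from start to end of the path. One initial conformer stands behind the barrier. The potential imitates ωB97M-V/def2-TZVPD.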